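In `C[C:1]#[N+:7][O-:8].CO[C@@H](C)[CH:6]=[O:4]>>CO[C@@H](C)[C@H:6]1[O:8][N:7]=[C:1](C)[O:4]1` the bonds to be made are C1-O4 and O8-C6; C1-N7 drops to a double bond and O4-C6 drops to a single bond. The step drawn here, read from left to right, is a 1,3-dipolar cycloaddition of a nitrile oxide to a carbonyl group. The nitrile oxide `C[C:1]#[N+:7][O-:8]` has a methyl group on C1, a triple bond from C1 to N7 and a single bond from N7 to the terminal oxygen O8, with a formal positive charge on N7 and a formal negative charge on O8. The other reactant, `CO[C@@H](C)[CH:6]=[O:4]`, is an aldehyde: C6 carries a hydrogen and a double bond to O4. The remaining substituent on C6 is a stereocentre bearing a hydrogen, a methyl group and a methoxy group. That centre lies outside the reacting atoms, and it is drawn with the same arrangement on both sides of the reaction. Each new bond joins an atom of one reactant to an atom of the other: the carbonyl oxygen O4 goes to C1, and the carbonyl carbon C6 goes to O8. At the saddle point, C1, N7, O8, C6 and O4 form a ring of five atoms. The product as drawn carries neither formal charge. In `CO[C@@H](C)[C@H:6]1[O:8][N:7]=[C:1](C)[O:4]1` a new five-membered ring contains both new bonds. C1 now bears the methyl group, O4 and a double bond to N7, while C6 bears a hydrogen, the side chain, O4 and O8, and is a new stereocentre, drawn with one defined configuration. On geometries from B3LYP-D3(BJ)/def2-SVP throughout: electronic energies in the gas phase, with barriers from the separated molecules. The barrier of this step: 13.3 kcal/mol at B3LYP/def2-SVP; 8.1 kcal/mol at B3LYP-D3(BJ)/def2-SVP; the move, -5.2 kcal/mol. Eight of ten of the 47 steps of its class computed alike show a move between -6.6 kcal/mol and -4.8 kcal/mol, with a median of -5.5 kcal/mol: this step lies inside that span. The barrier at B3LYP/def2-SVP with the class's median added came within 1.1 kcal/mol of the barrier at B3LYP-D3(BJ)/def2-SVP in eight of ten or more of these steps: allow for as much on a next step of the class. This step's own sum, 7.8 kcal/mol, misses its barrier at B3LYP-D3(BJ)/def2-SVP by 0.3 kcal/mol: within the allowance; taken as it is, the barrier at B3LYP/def2-SVP misses that at B3LYP-D3(BJ)/def2-SVP by 5.2 kcal/mol; this step is one of the 47 steps counted.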